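`C[C@H:9]([C:2](C(=O)C(F)(F)F)=[O:8])[Si:6](C)(C)C`

The bond to be made is Si6-O8 and the bond to be broken is Si6-C9 in `C[C@H:9]([C:2](C(=O)C(F)(F)F)=[O:8])[Si:6](C)(C)C>>C/[CH:9]=[C:2](\C(=O)C(F)(F)F)[O:8][Si:6](C)(C)C`. In the reactant, Si6 carries three methyl groups and is bonded to C9, which also bears a methyl group and a hydrogen. C9 is joined to C2, a carbonyl carbon double-bonded to O8, and C2 is joined in turn to a second carbonyl group that bears the trifluoromethyl group. In the product, Si6 is bonded to O8. C9-C2 rises to a double bond, and C2-O8 drops to a single bond. The second carbonyl group and the trifluoromethyl group stand unchanged on both sides of the arrow. The silicon atom therefore moves between two atoms that are separated by C2. As drawn, from left to right, this step is a 1,3-shift of a silyl group from carbon to oxygen.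

How high is the saddle point between these two structures, and what exactly does that number stand for? One saddle point can carry several correct barrier numbers, depending on the kind of energy, the zero, the level and the medium chosen. The convention has to come before any number. Here, unless something else is named, an energy here is an electronic energy at ωB97M-V/def2-TZVP on geometries from B3LYP-D3(BJ)/def2-SVP in the gas phase, and a barrier is counted from the reactant at its lowest located minimum. The computed path from reactant to product crosses a 32.6 kcal/mol barrier in electronic energy above the reactant at its lowest located minimum at ωB97M-V/def2-TZVP//B3LYP-D3(BJ)/def2-SVP in the gas phase.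

What happens to this number when the geometries stay as they are and only the level applied to them changes? The barrier in electronic energy above the reactant at its lowest located minimum in the gas phase, always with the saddle point and the minima on both sides as optimised at B3LYP-D3(BJ)/def2-SVP, comes to 35.0 kcal/mol at B3LYP-D3(BJ)/def2-SVP, 33.2 kcal/mol at B3LYP/6-31G(d), 34.9 kcal/mol at B3LYP-D3(BJ)/6-31G(d), 33.8 kcal/mol at PBE0-D3(BJ)/def2-SVP and 32.6 kcal/mol at ωB97M-V/def2-TZVP. Each of these values can also be read against the level that produced the geometries. For the first comparison, set against B3LYP-D3(BJ)/def2-SVP, B3LYP/6-31G(d)//B3LYP-D3(BJ)/def2-SVP lowers the barrier, counted from the reactant at its lowest located minimum, by 1.8 kcal/mol, both in electronic energy in the gas phase. For the second comparison, set against B3LYP-D3(BJ)/def2-SVP, B3LYP-D3(BJ)/6-31G(d)//B3LYP-D3(BJ)/def2-SVP moves the barrier, counted from the reactant at its lowest located minimum, by 0.1 kcal/mol, which counts as about the same, both in electronic energy in the gas phase. For the third comparison, set against B3LYP-D3(BJ)/def2-SVP, PBE0-D3(BJ)/def2-SVP//B3LYP-D3(BJ)/def2-SVP lowers the barrier, counted from the reactant at its lowest located minimum, by 1.2 kcal/mol, both in electronic energy in the gas phase.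

What does a surrounding continuum do to the barrier? One solvent enters through two models, and the other solvent enters through two models as well. Going from the gas phase to a conductor-like polarizable continuum model of acetonitrile at B3LYP-D3(BJ)/def2-SVP, in electronic energy, moves the barrier, counted from the reactant at its lowest located minimum, by 0.1 kcal/mol, which counts as about the same. The second model of the same solvent brings the next comparison: going from the gas phase to the SMD (solvation model based on density) continuum model of acetonitrile at B3LYP-D3(BJ)/def2-SVP, in electronic energy, moves the barrier, counted from the reactant at its lowest located minimum, by 0.2 kcal/mol, which counts as about the same. The other solvent comes next: going from the gas phase to a conductor-like polarizable continuum model of toluene at B3LYP-D3(BJ)/def2-SVP, in electronic energy, moves the barrier, counted from the reactant at its lowest located minimum, by 0.1 kcal/mol, which counts as about the same. Its second model closes the series: going from the gas phase to the SMD (solvation model based on density) continuum model of toluene at B3LYP-D3(BJ)/def2-SVP, in electronic energy, moves the barrier, counted from the reactant at its lowest located minimum, by 0.1 kcal/mol, which counts as about the same.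

Where does the step lead once the saddle point has been passed? The calculation gives a reaction energy of -17.8 kcal/mol in electronic energy between the minima at the two ends of the path at B3LYP-D3(BJ)/def2-SVP in the gas phase. It also gives a reaction energy of -18.6 kcal/mol in electronic energy between the minima at the two ends of the path at ωB97M-V/def2-TZVP//B3LYP-D3(BJ)/def2-SVP in the gas phase.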